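`CC(C)(C[CH2:8]O)[C:3](O)=[O:4]`

A hydroxyl group sits on C8 and a carboxylic acid group is built around C3 in the reaction as drawn, `CC(C)(C[CH2:8]O)[C:3](O)=[O:4]>>CC1(C)C[CH:8](O)[C:3]1(O)[OH:4]`. A class means here the same pattern of bonds that form, break or change their order, between the same elements; its members are steps of two public data sets, computed anew. The reactant is an open-chain hydroxy acid. C3 is the acid carbon: it bears a hydroxyl group and the double-bonded oxygen O4, and its remaining bond goes to a quaternary carbon carrying two methyl groups. From that quaternary carbon one methylene group leads on to C8, the end of the chain, which bears the alcohol oxygen and two hydrogens, one of them H8. Two carbons, the quaternary carbon and the methylene, stand between C3 and C8 in the chain. The step takes H8 off C8, hands it to O4, and joins C8 to C3. Bond by bond: C8-H8 breaks, O4-H8 forms, C8-C3 forms, and C3-O4 drops to a single bond. Two bonds form and one breaks, and reactant and product are isomers. At the saddle point the reacting atoms C8, H8, O4 and C3 form a ring of four atoms. The product is a cyclobutane: the new C8-C3 bond closes a carbon ring of four members, made up of C3, C8, the methylene and the quaternary carbon. C3 now bears two hydroxyl groups, one of them on O4, and C8 keeps its hydroxyl group and one hydrogen. Both barriers are electronic energies in the gas phase, counted from the minimum at the reactant end of the path, on geometries from B3LYP-D3(BJ)/def2-SVP. -0.2 kcal/mol: by so much this step's barrier moves from B3LYP/def2-SVP, 88.9 kcal/mol, to B3LYP-D3(BJ)/def2-SVP, 88.7 kcal/mol. Its class, 95 steps computed alike, has a median of -0.5 kcal/mol for that change, with eight of ten from -1.4 kcal/mol to 0.0 kcal/mol: this step lies inside that span. A small median move, -0.5 kcal/mol: what counts on a next step of this class computed alike is the allowance, 0.9 kcal/mol around the barrier at B3LYP/def2-SVP with the median added: it held in eight of ten or more of these steps. For this step too the sum came within the allowance: 88.4 kcal/mol, 0.3 kcal/mol from its barrier at B3LYP-D3(BJ)/def2-SVP; without the median added the miss is 0.2 kcal/mol; this step is one of the 95 steps counted.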